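The forecaster thought first of a cyano group wandering across a three-atom unit. Let us put the structures on the board and see what that means. We start from `N#[C:9][CH:8](N)/[C:2](N)=[N:4]/N` and we end at `N#[C:9][N:4](N)/[C:2](N)=[CH:8]\N`. The cyano carbon is C9, and in the reactant it sits on the saturated carbon C8, which also carries an amino group and one hydrogen. C8 is joined to C2, C2 carries an amino group of its own, and C2 is doubly bonded to N4, which bears a further amino nitrogen. In the product C9 sits on N4. Reading the two drawings against each other, N4-C9 forms and C8-C9 breaks. C8-C2 rises to a double bond, and C2-N4 drops to a single bond. The bonds to hydrogen stay as they are drawn. The reacting atoms C9, C8, C2 and N4 close a ring of four atoms at the transition state.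

Now the reasoning from the structures alone. The forecaster reasoned that the cyano carbon is electrophilic and could bridge the two termini. It reasoned that the amino group on C8 would push electron density toward the carbon being left, and that this would help the new double bond along. The forecaster thought the nitrogen attached to N4 would make N4 nucleophilic toward the incoming carbon. The amino group on C2 was expected to stabilise the delocalised framework in between. All of this should bring the barrier down, the forecaster argued, yet a strong carbon-carbon bond would have to be partly cleaved while the new carbon-nitrogen bond was still undeveloped. For the geometry the forecaster pictured the migrating carbon roughly symmetrically above the two termini. The forming bond was expected to be somewhat the shorter of the two, since the forecaster judged nitrogen smaller than carbon and the product bond shorter. With making and breaking thought to be in balance, the transition state should sit in the middle of the path.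

We turn to the optimised structures, and we take the geometry before any energy. As to the course of the migration, the path runs in one stage. For the new bond, the saddle point has N4-C9 at 1.45 Å at the transition state, and the same contact ends as N4-C9 at 1.33 Å at the product end of the path. On this distance, the blind forecast of 1.95 Å for N4-C9 at the transition state is 0.50 Å longer than the calculated value. The bond that C9 gives up starts as C8-C9 at 1.47 Å at the reactant end of the path, and the calculation finds C8-C9 at 1.98 Å at the transition state. The forecast of 2.05 Å for C8-C9 is 0.07 Å longer than the calculated value and counts as a hit.

Lengths are one way of looking at the four-membered ring; we also want bond orders and charges. A word on what these mean here: the charges are IAO charges and the bond orders are of Wiberg's kind, in the IAO basis, at B3LYP-D3(BJ)/def2-SVP. Around the ring we read an N4-C9 bond order of 0.90 at the transition state and a C8-C9 bond order of 0.46. The two bonds of the backbone show a C8-C2 bond order of 1.07 and a C2-N4 bond order of 1.33. The charges come next, each atom set beside its own starting value. C8 goes from a charge of -0.03 e on C8 at the reactant end of the path to a charge of -0.21 e on C8 at the transition state. N4 goes from a charge of -0.26 e on N4 at the reactant end of the path to a charge of -0.04 e on N4 at the transition state. The migrating carbon itself has a charge of 0.14 e on C9 at the reactant end of the path and a charge of 0.12 e on C9 at the transition state.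

How far along the path does this saddle point stand? Bond by bond, N4-C9 has covered 76% of the way to its product bond order, and C8-C9 has covered 55% of the way to its product bond order. On average the two forming and breaking bonds stand at 66% of their change in bond order. Regarding the place of the saddle point, the blind forecast that the transition state would be central does not hold: the transition state is late.

That leaves the energies, and we fix the convention before we write any of them down: the level is ωB97M-V/def2-TZVP//B3LYP-D3(BJ)/def2-SVP in the gas phase and the energies are given in electronic energy, unless something else is named; a barrier is counted from the minimum at the reactant end of the path. The two ends of the path are separated by a reaction energy in electronic energy between the minima at the two ends of the path at ωB97M-V/def2-TZVP//B3LYP-D3(BJ)/def2-SVP in the gas phase that comes to 19.9 kcal/mol. For the climb we have three functionals on the same geometries. The level of the geometry itself yields a barrier of 57.5 kcal/mol in electronic energy above the minimum at the reactant end of the path at B3LYP-D3(BJ)/def2-SVP in the gas phase. A single point on it returns a barrier of 62.6 kcal/mol in electronic energy above the minimum at the reactant end of the path at M06-2X/def2-TZVP//B3LYP-D3(BJ)/def2-SVP in the gas phase. The third value on the board is a barrier of 62.6 kcal/mol in electronic energy above the minimum at the reactant end of the path at ωB97M-V/def2-TZVP//B3LYP-D3(BJ)/def2-SVP in the gas phase. Against that number, the blind forecast of 35.0 kcal/mol for the barrier in electronic energy above the minimum at the reactant end of the path at ωB97M-V/def2-TZVP//B3LYP-D3(BJ)/def2-SVP in the gas phase lies 27.6 kcal/mol under the calculated value.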